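Let us begin with the frontier orbital energies of the two molecules in front of you, and you need their names for that: partner A is `O=[C:2]=[C:3](Cl)Cl`, which bears C2 and C3, and partner B is `CC[C:6]#[C:4]COC(C)=O`, which bears C4 and C6. Here is the step as drawn: `O=[C:2]=[C:3](Cl)Cl.CC[C:6]#[C:4]COC(C)=O>>CC[C:6]1=[C:4](COC(C)=O)[C:2](=O)[C:3]1(Cl)Cl`. A convention for the energies from here on: the setting, unless another is named: free energy (harmonic, 1 atm), ωB97M-V/def2-TZVP//B3LYP-D3(BJ)/def2-SVP, the gas phase, with a barrier measured from the complex of the two partners.

Partner A has the HOMO of partner A at -6.5 eV at B3LYP-D3(BJ)/def2-SVP and the LUMO of partner A at -2.6 eV at B3LYP-D3(BJ)/def2-SVP. Partner B has the HOMO of partner B at -7.1 eV at B3LYP-D3(BJ)/def2-SVP and the LUMO of partner B at 0.2 eV at B3LYP-D3(BJ)/def2-SVP. Which filled orbital lies closer to which empty one? You can pair them both ways, and the gap from the HOMO of partner A to the LUMO of partner B at B3LYP-D3(BJ)/def2-SVP, 6.7 eV, is larger than the gap from the HOMO of partner B to the LUMO of partner A at B3LYP-D3(BJ)/def2-SVP, 4.5 eV.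

Now read the drawing. The step drawn here, read from left to right, is a [2+2] cycloaddition of a ketene with an alkyne to a cyclobutenone. C2 is the carbonyl carbon, double-bonded to oxygen and to C3, and C3 bears two chlorine atoms. C4 and C6 are the two alkyne carbons. C4 carries a methylene that links to the ester group, and C6 carries an ethyl group. Two bonds form, C2-C4 and C3-C6. C3-C2 drops to a single bond, and the triple bond C4-C6 becomes a double bond. The drawn product holds a four-membered ring. What should you ask? Do the two new bonds grow at one pace, or does one of them run ahead? And how much does each partner have to bend?

Take the saddle point. Its optimised structure has lengths of 2.84 Å for C3-C6 and 1.84 Å for C2-C4 at the transition state. The product end of the path has a C3-C6 distance of 1.52 Å at the product end of the path and a C2-C4 distance of 1.49 Å. A word on terms for the next stretch: by bond order is meant the Wiberg bond order in the IAO basis, by charge the IAO charge, at B3LYP-D3(BJ)/def2-SVP. How far has each bond come? You find a bond order of 0.45 for C2-C4 at the transition state and a bond order of 0.08 for C3-C6. In terms of progress, C2-C4 has covered 44% of the way to its product bond order, while C3-C6 has covered 8% of the way to its product bond order. So which bond is it? At the transition state, C3-C6 is less advanced than C2-C4. And where on the path are we? The two forming bonds have made 26% of their change in bond order on average at the transition state, and the transition state is early.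

What does the bending cost? The electronic distortion energy of partner A at B3LYP-D3(BJ)/def2-SVP in the gas phase, 22.8 kcal/mol, is larger than that of partner B, 5.0 kcal/mol. Set the attraction between the bent partners against that, and the 22.8 kcal/mol of electronic energy to distort partner A, the 5.0 kcal/mol of electronic energy to distort partner B and the electronic interaction energy of -22.5 kcal/mol between them add up to the barrier of 5.3 kcal/mol in electronic energy above the separated molecules at B3LYP-D3(BJ)/def2-SVP in the gas phase.

How high is the climb from the complex? The calculation gives a barrier of 17.4 kcal/mol in free energy (harmonic, 1 atm) above the complex of the two partners at ωB97M-V/def2-TZVP//B3LYP-D3(BJ)/def2-SVP in the gas phase. And where does the step end? The path closes with a reaction energy that comes to -46.5 kcal/mol in free energy (harmonic, 1 atm) between the minima at the two ends of the path at ωB97M-V/def2-TZVP//B3LYP-D3(BJ)/def2-SVP in the gas phase.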